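Study note on one step, structures as drawn: `c1oc(-c2nc3c(cc2-c2nc[n:4]cc2)c(N)n[nH]3)cc1.C[CH2:9][Br:6]>>[nH]1nc(c2c1nc(c(-c1nc[n+:4](cc1)[CH2:9]C)c2)-c1occc1)N.[Br-:6]`. N4 is a ring nitrogen whose two ring neighbours are carbons bearing hydrogen; one of those carbons links on to the other nitrogen of that ring. That ring hangs on a fused bicyclic system, and the furan ring sits on the adjacent carbon of that system, which also carries an amino group. C9 is a methylene carbon carrying a methyl group and Br6. What happens here is a substitution of halide by a pyridine-type nitrogen. Between the two sides, N4-C9 forms and C9-Br6 breaks. In the product N4 bears a formal positive charge and Br6 stands alone as bromide.

Note to self: one saddle point can carry several correct numbers called the barrier. What is open: how high is it, how far does the number shift with the kind of energy, and how far with the place where the count begins?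

Convention before any number: the measure is gas-phase electronic energy, from the isolated molecules, unless noted. Both energies and geometries were produced by OrbMol v2 (a neural network potential). For this step the computation returns a barrier of 31.0 kcal/mol above the isolated molecules, in electronic energy. The path was followed from a single starting conformer.

Now the kind of energy. In the low-mode treatment after Grimme, each vibration's entropy lies between that of a harmonic oscillator and that of a free rotor, the softer the vibration the closer to the rotor, while zero-point energy and enthalpy stay harmonic. On the scale of free energy (low modes after Grimme, at 298 K and 1 atm), the barrier from the separate molecules lies 12.3 kcal/mol higher than in electronic energy. The free-energy figure from the calculation is a barrier of 43.3 kcal/mol above the isolated molecules, in free energy.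

Next question: where does the count begin? Back in electronic energy, the same saddle point shows a barrier of 33.5 kcal/mol above the two partners' complex, in electronic energy. Counting from the complex of both partners instead of the separated molecules puts 2.5 kcal/mol on the electronic barrier. The free-energy counterpart is a barrier of 35.5 kcal/mol above the two partners' complex, in free energy. The potential approximates ωB97M-V in def2-TZVPD.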